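Here is the reaction in front of you today, with labels on the atoms that take part: `C[C@H](C1CCC1)[c:5]1[n:1][s:7][c:2](=O)[o:6]1>>C[C@H](C1CCC1)[C:5]#[N+:1][S-:7].O=[C:2]=[O:6]`. Begin at C5 and ask what it carries. You will find one substituent, a side chain whose attached carbon bears a hydrogen, a methyl group and a cyclobutyl group. That carbon is a stereocentre, so the branching stands directly next to C5. And C2, what sits on that? A carbonyl oxygen, outside the ring. N1, S7 and O6 carry no substituent at all, only their ring neighbours.

As drawn, from left to right, this step is a loss of carbon dioxide from a 1,3,4-oxathiazol-2-one to a nitrile sulfide.

Now walk round the reactant with me. It has a five-membered ring. Starting at C5 you pass N1, then S7, then C2, then O6, and O6 closes the ring back onto C5. Which bonds have to go? Read the right-hand side for the answer. C5, N1 and S7 stay in one chain in the nitrile sulfide `C[C@@H]([C:5]#[N+:1][S-:7])C1CCC1`, while C2 and O6 leave with the carbonyl oxygen as the carbon dioxide `O=[C:2]=[O:6]`. So C5-O6 breaks and S7-C2 breaks. That makes two bonds broken, both of them in the ring, and they share no atom. The ring therefore comes apart into two fragments.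

Does any bond form between atoms that were apart? None does. What else changes is the order of bonds already there. C2-O6 rises to a double bond, which leaves C2 with two double bonds to oxygen. C5-N1 is a ring bond on the left and is drawn as a triple bond on the right. What about the formal charges? The reactant is drawn with none, and the nitrile sulfide is drawn with a positive charge on N1 and a negative charge on S7. And the side chain? It passes through the step as drawn, with its hydrogen, its methyl group and its cyclobutyl group in place, now attached to the triple-bonded C5.

A bond's progress is the share made of its change in Wiberg bond order from end to end of the path; the energies, electronic, in the gas phase, at B3LYP-D3(BJ)/def2-SVP, count from the minimum at the reactant end of the path. The step has a barrier of 31.8 kcal/mol and a reaction energy of +8.7 kcal/mol. The saddle point in numbers: C5-O6 2.06 Å (bond order 0.26) and S7-C2 2.18 Å (bond order 0.54). There the two breaking bonds have come 62% of their way on the mean; in its class, 44 steps computed alike, the median is 62% and eight of ten lie between 61% and 63%: this step lies at that median. Of these steps the half with a reaction energy of +8.6 kcal/mol or under has its saddle points at a median of 62%, the other half at 62%: in this class the two halves do not part clearly; this step is of the more uphill half. Beside two other classes computed alike, from the most downhill on, each with its median reaction energy and the median of how far the bonds have come at its saddle points: 233 steps of the kind a 1,3-dipolar cycloaddition of a diazo compound to an alkyne: -44.0 kcal/mol, 27%; 94 steps of the kind a six-electron ring closure of a dienylketene to a cyclohexa-2,4-dienone: -28.2 kcal/mol, 28%; this step's own class, 44 steps: +8.6 kcal/mol, 62%. In 100 of every 100 steps of this step's class the bond that stands in C5-O6's place is further along at the saddle point than the one in S7-C2's, in 0 the other way round; in 0 the two are level or no call can be made; in this step C5-O6 is the further along.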